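Exam question: for the reaction `C[CH:9]=[N+:6]=[N-:4].CCC[C:7]1=[CH:3]CCC1>>CCC[C@:7]12CCC[C@H:3]1[N:4]=[N:6][C@H:9]2C`, where does the transition state lie, how high is the barrier, and what energy does the calculation give for the whole step?

Two bonds have to be made, C9-C7 and N4-C3, and the drawing shows none that is broken outright. C9-C7 forms between the carbon of the diazo compound and the ring carbon that bears the propyl chain. N4-C3 forms between the terminal nitrogen and the ring carbon that bears one hydrogen. C9-N6 drops to a single bond, and C7-C3 drops to a single bond.

The structures show where each of these atoms starts. In the diazo compound `C[CH:9]=[N+:6]=[N-:4]`, C9 carries a methyl group and one hydrogen, N6 is the central nitrogen with the formal positive charge, and N4 is the terminal nitrogen with the formal negative charge. In the alkene `CCC[C:7]1=[CH:3]CCC1`, C7 and C3 are the two doubly bonded atoms of a five-membered carbocycle; C7 carries the propyl chain and C3 carries one hydrogen. In the product `CCC[C@:7]12CCC[C@H:3]1[N:4]=[N:6][C@H:9]2C`, C9, N6, N4, C3 and C7 make up a new five-membered ring, which shares C7-C3 with the old carbocycle, and N4 and N6 are joined by a double bond. C9 keeps its methyl group and C7 keeps its propyl chain, each now on a saturated carbon.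

The step drawn here, read from left to right, is a 1,3-dipolar cycloaddition of a diazo compound to an alkene.

Two conventions come before any number. Here the level is B3LYP-D3(BJ)/def2-SVP in the gas phase, energies are told in electronic energy and a barrier is measured from the complex of the two partners, save where something else is named. By bond order is meant the Wiberg bond order in the IAO basis, by charge the IAO charge.

What remains open is the place of the transition state, its height, and the extent of bond change there. Where does the transition state lie? The transition state lies at 37% of the stretch of the path in which the bonds change. At that saddle point the atoms to watch are C9 and C7, N4 and C3: the point at 37% of the stretch of the path in which the bonds change has an electronic energy at B3LYP-D3(BJ)/def2-SVP in the gas phase of 17.5 kcal/mol above the complex of the two partners, with 2.30 Å for C9-C7 (bond order 0.32), 2.25 Å for N4-C3 (0.30).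

How high does that make the barrier? The calculation finds a barrier of 17.5 kcal/mol in electronic energy above the complex of the two partners at B3LYP-D3(BJ)/def2-SVP in the gas phase. Beside it stands a barrier of 20.0 kcal/mol in electronic energy above the complex of the two partners at ωB97M-V/def2-TZVP//B3LYP-D3(BJ)/def2-SVP in the gas phase.

How far have C9-C7 and N4-C3 changed at the transition state? The two forming bonds have made 32% of their change in bond order at the transition state, on average: by that measure (under 40% early, over 60% late) it is early; where it lies on the way, in per cent of the stretch, is another measure. Along the path the bonds change in one stage.

Turning to C9-C7 and N4-C3 again, the point at 99% of the stretch of the path in which the bonds change has an electronic energy at B3LYP-D3(BJ)/def2-SVP in the gas phase of 21.3 kcal/mol below the complex of the two partners, with 1.66 Å for C9-C7 (bond order 0.92), 1.62 Å for N4-C3 (0.91). From the point at 99% of that stretch the energy has 7.6 kcal/mol yet to fall to the minimum at the product end of the path. The step has a reaction energy of -28.9 kcal/mol in electronic energy between the minima at the two ends of the path at B3LYP-D3(BJ)/def2-SVP in the gas phase. On the same geometries the more reliable ωB97M-V/def2-TZVP gives this step a reaction energy of -36.8 kcal/mol.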